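When people quote the barrier of this step, which number do they mean, given that one saddle point can carry several?

Start with the drawing: `Cl[C:7]#[CH:5].C1CO[BH:1]O1>>Cl/[CH:7]=[CH:5]/[B:1]1OCCO1`. Chlorine sits on C7 of the triple bond and a hydrogen on C5, while B1 carries H1 and two ring oxygens. As drawn, C5-B1 and C7-H1 form and B1-H1 breaks. As drawn, from left to right, this step is a hydroboration of an alkyne by a free monomeric borane, boron and hydrogen adding to one side over four centres.

From these structures the forecaster reasoned that the two oxygens would feed lone pairs into the empty p orbital of B1 and make boron a much weaker electrophile. The oxygens should also strengthen the B1-H1 bond that must break. The forecaster thought that this would raise the barrier. Chlorine on C7 should withdraw electrons and nudge the barrier upward a little further. Nothing would assist the hydride transfer with no catalyst present. The forecaster expected the reaction to release energy because a carbon-carbon pi bond and a boron-hydrogen bond would give way to a strong carbon-boron sigma bond and a carbon-hydrogen bond. It also thought that conjugation of the new double bond with boron would add some stabilization.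

Now to the energies, and first the convention. Barriers are counted from the separated molecules; unless something else is named they are given in electronic energy, in the gas phase, at ωB97M-V/def2-TZVP//B3LYP-D3(BJ)/def2-SVP. Counted that way, the calculation gives a barrier of 35.3 kcal/mol in electronic energy above the separated molecules at ωB97M-V/def2-TZVP//B3LYP-D3(BJ)/def2-SVP in the gas phase. The blind forecast of 28.0 kcal/mol for the barrier in electronic energy above the separated molecules at ωB97M-V/def2-TZVP//B3LYP-D3(BJ)/def2-SVP in the gas phase came out 7.3 kcal/mol too low.

A second zero is the complex that the two partners form, and from it the calculation finds a barrier of 38.9 kcal/mol in electronic energy above the complex of the two partners at ωB97M-V/def2-TZVP//B3LYP-D3(BJ)/def2-SVP in the gas phase. The two zeros can also be compared at the level of the geometries. Counted from the complex of the two partners the barrier in electronic energy at B3LYP-D3(BJ)/def2-SVP in the gas phase is 5.1 kcal/mol higher than counted from the separated molecules. The depth of the complex is no sharp number here: in a double-zeta basis close partners borrow each other's basis functions, and that lowers both the complex and the transition state by a few kcal/mol against the separated molecules.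

Now keep the structures and change the method. With the saddle point and the minima on both sides kept as optimised at B3LYP-D3(BJ)/def2-SVP, the barrier in electronic energy above the separated molecules in the gas phase comes to 33.0 kcal/mol at B3LYP-D3(BJ)/def2-SVP, 39.6 kcal/mol at B3LYP/6-31G(d), 37.7 kcal/mol at B3LYP-D3(BJ)/def2-TZVP and 35.3 kcal/mol at ωB97M-V/def2-TZVP. Going from B3LYP-D3(BJ)/def2-SVP to B3LYP/6-31G(d)//B3LYP-D3(BJ)/def2-SVP, in electronic energy in the gas phase, raises the barrier, counted from the separated molecules, by 6.6 kcal/mol. Going from B3LYP-D3(BJ)/def2-SVP to B3LYP-D3(BJ)/def2-TZVP//B3LYP-D3(BJ)/def2-SVP, in electronic energy in the gas phase, raises the barrier, counted from the separated molecules, by 4.7 kcal/mol.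

Solvent shifts come last. Going from the gas phase to a conductor-like polarizable continuum model of acetonitrile at B3LYP-D3(BJ)/def2-SVP, in electronic energy, moves the barrier, counted from the separated molecules, by 0.4 kcal/mol, which counts as about the same, and going from the gas phase to the SMD (solvation model based on density) continuum model of acetonitrile at B3LYP-D3(BJ)/def2-SVP, in electronic energy, moves the barrier, counted from the separated molecules, by 0.7 kcal/mol, which counts as about the same. Going from the gas phase to a conductor-like polarizable continuum model of toluene at B3LYP-D3(BJ)/def2-SVP, in electronic energy, moves the barrier, counted from the separated molecules, by 0.2 kcal/mol, which counts as about the same, and going from the gas phase to the SMD (solvation model based on density) continuum model of toluene at B3LYP-D3(BJ)/def2-SVP, in electronic energy, moves the barrier, counted from the separated molecules, by 0.7 kcal/mol, which counts as about the same.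

That leaves where the step leads. The path has a reaction energy in electronic energy between the minima at the two ends of the path at ωB97M-V/def2-TZVP//B3LYP-D3(BJ)/def2-SVP in the gas phase that comes to -55.5 kcal/mol. The same path has a reaction energy in electronic energy between the minima at the two ends of the path at B3LYP-D3(BJ)/def2-SVP in the gas phase that comes to -57.4 kcal/mol. The two sides have a reaction energy in electronic energy between the separate, relaxed molecules of the two sides at ωB97M-V/def2-TZVP//B3LYP-D3(BJ)/def2-SVP in the gas phase that comes to -59.1 kcal/mol. The blind forecast of -35.0 kcal/mol for the reaction energy in electronic energy between the separate, relaxed molecules of the two sides at ωB97M-V/def2-TZVP//B3LYP-D3(BJ)/def2-SVP in the gas phase came out 24.1 kcal/mol too high.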